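What could the forecaster see, and what not? It saw the structures of the reaction and no number from any calculation. The drawing is this: `N1(CCCN(C1=O)C([C:8]([O-:6])=O)(C)C)c1ccc(c(c1)C(F)(F)F)F.C=C[CH2:4][Br:2]>>c1(N2CCCN(C2=O)C(C)([C:8]([O:6][CH2:4]C=C)=O)C)cc(C(F)(F)F)c(F)cc1.[Br-:2]`. What happens here is a substitution of halide by a carboxylate. The left side holds the substrate, whose carboxylate carries O6 on C8, and the allyl bromide, whose C4 carries Br2. On the right, O6 is bonded to C4 in an ester, and bromide stands alone.

The forecaster pictured O6 attacking C4 from the back, with bromide leaving from the opposite side. It reasoned that bromide was a good leaving group. The forecaster judged the carboxylate a milder nucleophile than an alkoxide because its charge was spread over two oxygens. The vinyl group beside C4 was expected to lower the barrier. The forecaster assumed that the quaternary carbon beyond C8 would add little hindrance at C4. It thought the remote aryl group would weaken the nucleophile only slightly. The forecaster expected the step to release energy and the transition state to be fairly early. On the forecaster's picture, C4-Br2 should be moderately stretched there, and O6-C4 should be long. It guessed one figure for the barrier and one length for each of these two bonds.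

Before any figure is weighed, one has to ask what kind of figure it is. The source of both energies and geometries is OrbMol v2, which is a neural network potential. For the energies, the zero is the complex of both partners, in gas-phase electronic energy, unless noted.

How high is the step? The calculation gives a barrier of 13.0 kcal/mol. The blind guess of 12.0 kcal/mol for the barrier came out 1.0 kcal/mol too low. One initial conformer stands behind the barrier.

What has to be known next is how much of each bond exists at the transition state. Charges and Wiberg bond orders are those of GFN2-xTB. The saddle point shows an O6-C4 bond order of 0.27 in the transition structure, a C4-Br2 bond order of 0.49 and a C8-O6 bond order of 1.42.

And where does the charge stand? The substrate has given up charge at the saddle point, and the allyl bromide has taken up charge at the transition state.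

That leaves the geometry, one bond at a time. What does the breaking bond measure? The reactant side has C4-Br2 measuring 1.98 Å in the path's first minimum, and the saddle point has C4-Br2 of length 2.46 Å in the transition structure. The guess of 2.32 Å for C4-Br2 was 0.14 Å too short.

And the forming bond? The product side has O6-C4 measuring 1.44 Å at the product end of the path, and the saddle point has an O6-C4 separation of 2.08 Å at the saddle. The guess of 2.03 Å for O6-C4 lay 0.05 Å too short. The potential aims to copy ωB97M-V/def2-TZVPD.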